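Start with the groups around the ring in `C[C:3]1=[C:5](Oc2ccccc2)[O:4][C:10](=[O:7])[C:8]1=[O:6]>>C[C:3]([C:5](Oc1ccccc1)=[O:4])=[C:8]=[O:6].[C-:10]#[O+:7]`: C3 carries a methyl group, C5 carries a phenoxy group, and C8 and C10 are two carbonyl carbons bonded to each other, with O6 on C8 and O7 on C10.

As drawn, from left to right, this step is a loss of carbon monoxide from a furan-2,3-dione to an alpha-oxoketene.

The reactant is one molecule with a five-membered ring, and that ring runs C3, C5, O4, C10, C8 and back to C3. The phenyl ring stands outside it, joined to C5 through the phenoxy oxygen, which carries no label. C3 and C5 share the one carbon-carbon double bond of the five-membered ring. C5 carries two oxygens, the ring atom O4 and the phenoxy oxygen. C10 also carries two, the ring atom O4 and its carbonyl oxygen O7.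

Two bonds break, O4-C10 and C10-C8, and both of them are bonds to C10. No bond forms between atoms that were unbonded in the reactant. C10 leaves with O7 as `[C-:10]#[O+:7]`, where C10-O7 rises to a triple bond, and the drawing puts a formal minus charge on carbon and a formal plus charge on oxygen.

The other product is `C[C:3](=[C:8]=[O:6])[C:5](=[O:4])Oc1ccccc1`, an open chain whose one remaining ring is the phenyl ring. O4 stays on C5, and O4-C5 rises to a double bond, which makes C5 the carbonyl carbon of a phenyl ester. C3-C5 drops to a single bond. C8-C3 rises to a double bond, and C8 now bears double bonds on both sides, to C3 and to O6, as the ketene unit. The methyl group stays on C3, and the phenoxy group stays on C5.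

Both barriers count from the reactant at its lowest located minimum, at B3LYP-D3(BJ)/def2-SVP, with geometries and harmonic frequencies of that level, as an ideal gas at 298.15 K and 1 atm; in this class one molecule passes through the saddle point. The Gibbs free energy of activation is the electronic barrier plus the changes in zero-point energy and thermal enthalpy, plus the entropy term, which is minus the temperature times the change in entropy. This reaction's barrier: 20.6 kcal/mol in electronic energy, 17.8 kcal/mol in free energy; the correction is -2.8 kcal/mol. One molecule keeps its translation and nearly all its rotation: the entropy term alone comes to -0.9 kcal/mol. 313 reactions of the class are counted: their median correction is -4.0 kcal/mol, and four of five run from -4.5 kcal/mol to -3.2 kcal/mol; here it lies over that range. Among these reactions a correction of -4.0 kcal/mol brought the electronic barrier to the one in free energy, within a margin of 0.8 kcal/mol, in at least four cases in five. 20.6 kcal/mol less 4.0 kcal/mol leaves 16.6 kcal/mol; computed: 17.8 kcal/mol; the gap, 1.2 kcal/mol, lies outside the margin.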